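Which bonds change in the step `CC(=O)/[CH:5]=[N+:3](/C)[CH2-:4].N#C[C:9](C#N)=[CH2:2]>>CC(=O)[C@H:5]1[N:3](C)[CH2:4][C:9](C#N)(C#N)[CH2:2]1`, and what does the calculation give for its barrier?

Two bonds have to be made, C5-C2 and C4-C9; none is drawn as broken outright, and C2-C9 and C5-N3 each drop to a single bond. The step drawn here, read from left to right, is a 1,3-dipolar cycloaddition of an azomethine ylide to an alkene.

The ylide `CC(=O)/[CH:5]=[N+:3](/C)[CH2-:4]` is a chain of three atoms, C5, N3 and C4. C5 bears an acetyl group and one hydrogen and is joined to N3 by a double bond. N3 bears a methyl group and the formal positive charge. C4 is a methylene end with the formal negative charge, joined to N3 by a single bond as drawn. The alkene `N#C[C:9](C#N)=[CH2:2]` has two different ends. C2 is a bare methylene end with two hydrogens, and C9 bears two cyano groups and no hydrogen. The labels pair the ends: C5 of the ylide meets C2 of the alkene, and C4 of the ylide meets C9. The cyano groups, the acetyl group and the methyl group on N3 stay as drawn on both sides.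

The product `CC(=O)[C@H:5]1[N:3](C)[CH2:4][C:9](C#N)(C#N)[CH2:2]1` is neutral and holds one new five-membered ring of C5, N3, C4, C9 and C2, closed by the new bonds C5-C2 and C4-C9. C9 is now a quaternary carbon with its two cyano groups, N3 is a tertiary amine nitrogen, and C5 is a stereocentre bearing the acetyl group and one hydrogen, with the configuration as drawn.

The geometries come from B3LYP-D3(BJ)/def2-SVP; the barriers, electronic energies in the gas phase, count from the complex of the two partners. Counted from the separated molecules this step's barrier at M06-2X/def2-TZVP is negative, -8.2 kcal/mol: the two first bind to a complex 9.6 kcal/mol below them, and the saddle point still lies below where they started; so the barriers here count from that complex. At M06-2X/def2-TZVP this step's barrier is 1.4 kcal/mol, at ωB97M-V/def2-TZVP 1.4 kcal/mol: a move by 0.0 kcal/mol. Over 308 steps of the class, computed alike, that change has a median of -0.3 kcal/mol; its middle eight tenths run from -0.6 kcal/mol to +0.2 kcal/mol: this step lies inside that span. Between M06-2X/def2-TZVP and ωB97M-V/def2-TZVP the class's median move is small, -0.3 kcal/mol: on a next step of this class computed alike it is the allowance that counts: 0.5 kcal/mol around the barrier at M06-2X/def2-TZVP with the median added, as in eight of ten or more of these steps. For this step the sum is 1.1 kcal/mol and the barrier at ωB97M-V/def2-TZVP 1.4 kcal/mol: 0.3 kcal/mol apart, within the allowance; with nothing added the two barriers lie 0.0 kcal/mol apart; this step is one of the 308 steps counted.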